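As drawn in `C[C@H]1[C@H](C=O)[C@@:8]2(c3ccccc3)[N:7]=[CH:6][C@@H:2]1[N:1]=[N:4]2>>C[C@H]1[C@H](C=O)[C:8](c2ccccc2)=[N:7][CH:6]=[CH:2]1.[N:1]#[N:4]`, the reacting carbon C8 bears a phenyl group and the reacting carbon C2 bears a hydrogen. As drawn, from left to right, this step is a retro-Diels-Alder loss of dinitrogen from the bicyclic adduct of an azine and an alkene.

The reactant, `C[C@@H]1[C@@H:2]2[CH:6]=[N:7][C@@:8](c3ccccc3)([N:4]=[N:1]2)[C@H]1C=O`, is a bicycle with C8 and C2 as its two bridgeheads. Three bridges of two atoms each link them. One bridge is the nitrogen pair N4 and N1, doubly bonded to each other, with N4 on C8 and N1 on C2; these two nitrogens carry no further group. The second bridge is N7 and C6, also doubly bonded to each other, with N7 on C8 and C6 on C2; C6 carries one hydrogen. The third bridge is a pair of saturated carbons: the one bonded to C8 bears a formyl group, and the one bonded to C2 bears a methyl group.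

Two molecules stand on the product side. One is dinitrogen, `[N:1]#[N:4]`, made of N1 and N4 alone. The other is `C[C@@H]1C=CN=C(c2ccccc2)[C@H]1C=O`, a monocycle with six ring members, one of them a nitrogen.

Two bonds break: C8-N4 and N1-C2. The drawing shows no bond between atoms that were apart in the reactant. N4-N1 rises to a triple bond. C8-N7 rises to a double bond, C2-C6 rises to a double bond, and C6-N7 drops to a single bond. On the product side C8 has three neighbours, and C2 has three, one of them its hydrogen.

Electronic energies in the gas phase are used throughout; a reaction energy is the difference between the separate, relaxed molecules of the two sides; the two levels differ in how the energy is computed, not in the structures: the geometries are those of B3LYP-D3(BJ)/def2-SVP. This step's reaction energy is -34.5 kcal/mol at B3LYP-D3(BJ)/def2-SVP and -41.0 kcal/mol at B3LYP-D3(BJ)/def2-TZVP; the shift is -6.5 kcal/mol. Within the class, over 538 counted steps, the shift has a median of -5.9 kcal/mol, eight of ten from -6.4 kcal/mol to -5.3 kcal/mol; this step is among those counted and lies under that span. With a further step of this class in hand, take 5.9 kcal/mol off its reaction energy at B3LYP-D3(BJ)/def2-SVP to estimate the one at B3LYP-D3(BJ)/def2-TZVP; 0.6 kcal/mol is the margin (how far that span reaches from its median); such a margin covers the move from one level to the other and says nothing of the error left at the second. On this step: -34.5 kcal/mol less 5.9 kcal/mol gives -40.4 kcal/mol; the value computed at B3LYP-D3(BJ)/def2-TZVP is -41.0 kcal/mol, a gap of 0.6 kcal/mol, inside the margin; since the margin is the span's longer side, a step beyond the end nearer the median can still lie inside it.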